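`C/[CH:6]=[C:7](\C)N[CH:1]=[O:5]`

The bonds to be made and broken are named by the labels C7, C1, C6 and O5 on the reaction as drawn: `C/[CH:6]=[C:7](\C)N[CH:1]=[O:5]>>C[CH:6]1[O:5][CH:1]2N[C:7]21C`. What changes in this step is this: a carbon-carbon bond forms, a carbon-oxygen bond forms, a carbon-carbon double bond becomes a single bond and a carbon-oxygen double bond becomes a single bond; the class of this step holds steps that start from one molecule, taken from a public data set and computed anew, that share one pattern of such changes with it. Of a structure only the changing bonds, and which of them have an atom in common, decide on membership; 9 non-hydrogen atoms is the largest member's size.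

What is the starting molecule? It is a formamide whose nitrogen carries a butenyl group. C1 is the formyl carbon: it bears one hydrogen and the nitrogen, and it is double-bonded to O5. The nitrogen links C1 to C7. C7 bears a methyl group and is double-bonded to C6, which bears one hydrogen and a methyl group.

Which bonds change, and between which atoms? C7-C1 forms, joining the alkene carbon on the nitrogen to the formyl carbon. C6-O5 forms, joining the other alkene carbon to the oxygen. C7-C6 drops to a single bond, and C1-O5 drops to a single bond. At the saddle point the reacting atoms form a ring of four atoms.

What is new in the product? It holds a four-membered ring of C7, C1, O5 and C6, and a three-membered ring of C7, C1 and the nitrogen; the two rings share C7-C1. C7 now bears four non-hydrogen neighbours, C1 and C6 each bear three and one hydrogen, and O5 bears two carbons.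

On geometries from B3LYP-D3(BJ)/def2-SVP throughout: electronic energies in the gas phase, with barriers from the minimum at the reactant end of the path. Between B3LYP-D3(BJ)/def2-SVP and ωB97M-V/def2-TZVP this step's barrier moves by -4.7 kcal/mol: from 91.9 kcal/mol to 87.2 kcal/mol. For that change the class's median is -2.7 kcal/mol over 118 steps computed alike; eight of ten lie between -4.7 kcal/mol and -1.2 kcal/mol; this step lies at the lower edge of that span. A next step of this class computed alike: its barrier at B3LYP-D3(BJ)/def2-SVP plus the class's median, give or take 2.0 kcal/mol, is what to expect at ωB97M-V/def2-TZVP: it held in eight of ten or more of these steps. This step's own barriers, 91.9 kcal/mol at B3LYP-D3(BJ)/def2-SVP and 87.2 kcal/mol at ωB97M-V/def2-TZVP, differ by 4.7 kcal/mol; the sum with the median, 89.2 kcal/mol, is 2.0 kcal/mol off, within the allowance. This step belongs to the 118 steps counted.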